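Question: for the ring opening `OC1=[C:6]2C[N:2]2[CH2:5][NH:7]1>>O/C([C:6]1=[N:2]C1)=[NH+:7]/[CH2-:5]`, how high is the barrier, how long is the breaking bond at the saddle point, and where on the path does the saddle point lie?

On seeing the structures, the forecaster thought of a heterolytic opening of the five-membered ring that is fused to the aziridine. It reasoned that the electron pair of the breaking bond would stay on the methylene carbon as a carbanion, and, mistakenly, that the lone pair of the aziridine nitrogen would go into a new double bond to the neighbouring ring carbon (that nitrogen keeps its lone pair, and in this picture it is the C=C π pair that moves into that bond). The product should then carry separated charges, with the carbanion next to a positive nitrogen. The forecaster argued that a species of this kind, lacking any solvent around it, should lie high above the reactant. It assumed that the reverse step would be a recombination with almost no barrier of its own. The transition state was therefore expected to look like the product, and the breaking bond should by then be stretched well beyond a normal single bond. The forecaster judged that the barrier should be large, since a carbon-nitrogen single bond would break unaided by a nucleophile or a proton shift while charge separation would build up. It thought that the climb would consist mainly of the energy of the reaction itself.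

Now the structures and the calculation. In the reactant `OC1=[C:6]2C[N:2]2[CH2:5][NH:7]1` the methylene carbon C5 is bonded to both nitrogens, N2 of the three-membered ring and N7, which bears a hydrogen. In the product `O/C([C:6]1=[N:2]C1)=[NH+:7]/[CH2-:5]` the bond C5-N2 is lost, and C5 hangs on N7 alone. As drawn, N2-C6 rises to a double bond, the bond from C6 to the hydroxyl-bearing carbon drops to a single bond, and the bond from that carbon to N7 rises to a double bond. At the saddle point the reacting atoms form a ring of five atoms.

The geometry comes before the energy. The optimised reactant has C5-N2 measuring 1.46 Å at the reactant end of the path, and the saddle point has C5-N2 measuring 2.08 Å at the transition state. On this length, the forecast of 2.20 Å for C5-N2 was 0.12 Å too long, which counts as a hit.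

A word on terms: by bond order is meant the Wiberg bond order in the IAO basis, by charge the IAO charge. The electronic structure at the saddle point shows a bond order of 0.55 for C5-N2 at the transition state, beside a bond order of 1.23 for C5-N7 and a bond order of 1.30 for N2-C6. The methylene carbon carries a charge of -0.04 e on C5 at the reactant end of the path and a charge of -0.19 e on C5 at the transition state. For the aziridine nitrogen the calculation finds a charge of -0.28 e on N2 at the reactant end of the path and a charge of -0.29 e on N2 at the transition state. Along the path the bonds change in one stage. In terms of progress, C5-N2 stands at 56% of its change in bond order at the transition state. The blind forecast that the transition state would be late does not hold: this is a central transition state.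

The energies remain, and their convention is this: barriers are counted from the minimum at the reactant end of the path; unless something else is named they are given in electronic energy, in the gas phase, at B3LYP-D3(BJ)/def2-SVP. The two minima are separated by a reaction energy in electronic energy between the minima at the two ends of the path at B3LYP-D3(BJ)/def2-SVP in the gas phase that comes to 4.6 kcal/mol. The climb to the saddle point is a barrier in electronic energy above the minimum at the reactant end of the path at B3LYP-D3(BJ)/def2-SVP in the gas phase that comes to 26.4 kcal/mol. As to its height, the blind forecast of 40.0 kcal/mol for the barrier in electronic energy above the minimum at the reactant end of the path at B3LYP-D3(BJ)/def2-SVP in the gas phase was 13.6 kcal/mol too high. At this level the reverse barrier is higher than the forecaster assumed, and the guess that the climb would consist mainly of the reaction energy does not hold. With the geometries unchanged, a better level, ωB97M-V/def2-TZVP, gives this step a barrier of 33.7 kcal/mol. ωB97M-V/def2-TZVP also gives this step a reaction energy of +13.2 kcal/mol, though there it is not clearly the better level.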